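On the reactant side stand a fluorinated butadiene, with fluorine on one terminal carbon and a plain methylene group at the other terminus, and an aldehyde carrying an isopropyl group.

`F/[CH:8]=[CH:6]/[CH:1]=[CH2:4].CC(C)[CH:9]=[O:2]>>CC(C)[C@H:9]1[C@@H:8](F)[CH:6]=[CH:1][CH2:4][O:2]1`

Two bonds form, C8-C9 and C4-O2, and the drawn product is a six-membered ring holding one oxygen. In the computed path, at the reactant end of the path the two partners lie side by side in one complex.

Reactant end of the path, transition state, product end: in that order, the labelled atoms' IAO charges, at B3LYP-D3(BJ)/def2-SVP, in e: C8 0.15, 0.13, 0.16; C6 -0.19, -0.13, -0.16; C1 -0.13, -0.17, -0.14; C4 -0.29, -0.13, -0.04; C9 0.28, 0.15, 0.09; O2 -0.39, -0.43, -0.39.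

C9 is the carbonyl carbon of the aldehyde, placed between the isopropyl group and the oxygen O2, and among the labelled atoms C9 has become more negative by 0.13 e on the way to the transition state, more than any other. C4 is the methylene terminus of the diene, the carbon that ends up bonded to oxygen in the ring, and among the labelled atoms C4 has become more positive by 0.16 e on the way to the transition state, more than any other. By the transition state the larger part of the shift in charge on the labelled atoms has taken place.

The Wiberg bond orders (IAO basis, at B3LYP-D3(BJ)/def2-SVP) of the bonds that change, again at the reactant end of the path, the transition state and the product end: C8-C9 0.00, 0.44, 0.97; C4-O2 0.01, 0.38, 0.98; C6-C1 1.09, 1.42, 1.91; C8-C6 1.83, 1.38, 1.01; C1-C4 1.91, 1.46, 1.02; C9-O2 1.91, 1.43, 0.95.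

The synchronicity at the transition state is 0.92: it is counted only over the bonds that form or break (C8-C9 and C4-O2), not over those that only change their order, and 1 would mean that all of them have gone through the same share of their change in bond order. The reacting atoms form a ring of six atoms at the transition state, and its shape is endo.

Added up over the changing bonds that end at one atom, the Wiberg orders at the reactant end of the path, at the transition state and at the product end come to: C9 (C8-C9 and C9-O2): 1.91, 1.87, 1.92, the same within 0.10 at all three; C4 (C4-O2 and C1-C4): 1.92, 1.84, 2.00, at the transition state neither lowest nor highest by as much as 0.10.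

For the approach of the aldehyde to the fluorinated diene the calculation gives a barrier of 28.1 kcal/mol in electronic energy above the separated molecules at ωB97M-V/def2-TZVP//B3LYP-D3(BJ)/def2-SVP in the gas phase.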